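`C/[CH:9]=[CH:8]/[CH2:5][O:2]/[CH:3]=[CH:1]\C1CC1>>C[C@H:9]([CH:8]=[CH2:5])[C@H:1](C1CC1)[CH:3]=[O:2]`

`COC/[CH:1]=[CH:3]\[O:2][CH2:5]/[CH:8]=[CH:9]/C>>COC[C@@H:1]([C@H:9](C)[CH:8]=[CH2:5])[CH:3]=[O:2]`

The pair shown is made of two reactions of a single class: from left to right as drawn, a Claisen-type [3,3]-sigmatropic rearrangement of an allyl vinyl or allyl aryl ether, sulfide or amine each time.

The cyclopropyl member and the methoxymethyl member share one chain of reacting atoms: C1 is doubly bonded to C3, C3 carries O2, O2 is joined to C5, C5 to C8, and C8 is doubly bonded to C9, which bears a methyl group. On the left-hand side of each reaction stands this open-chain ether, with O2 between a vinyl unit and an allyl unit. On the right-hand side of each stands an aldehyde with C3 as its carbonyl carbon, and C5 and C8 make up a terminal alkene. The right-hand side has a new bond, C1-C9, and O2-C5 is lost. C3-O2 rises to a double bond, as does C5-C8, while C1-C3 and C8-C9 each drop to a single bond. The one group that is changed stands on C1: a cyclopropyl group in the cyclopropyl member, a methoxymethyl group in the methoxymethyl member. On both sides it sits directly on an atom whose bonds change. On the right-hand side, C1 is bonded to C3, to C9 and to that group. The methoxymethyl group is attached through its methylene carbon, and its oxygen stands two bonds from C1.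

Lower means further towards the negative; at 1.0 kcal/mol or less apart, two reaction energies are too close to call; neither the kind of energy nor the medium changes: each number is an electronic reaction energy in the gas phase; at neither level is a structure relaxed again: reactants and products stand as optimised at B3LYP-D3(BJ)/def2-SVP; both reaction energies are defined alike: the difference between the reactant and the product, each at its lowest located minimum, with the left-hand side subtracted.

For the reaction energy at B3LYP/def2-SVP the calculation returns -9.7 kcal/mol for the cyclopropyl member and -12.0 kcal/mol for the methoxymethyl member; the methoxymethyl member's reaction energy is the lower of the two, by 2.3 kcal/mol.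

At B3LYP-D3(BJ)/def2-SVP the reaction energy of the cyclopropyl member is -13.4 kcal/mol and that of the methoxymethyl member -15.9 kcal/mol, so that the methoxymethyl member lies 2.5 kcal/mol lower.

The difference, the methoxymethyl member's reaction energy less the cyclopropyl member's, is what a formal exchange would cost or give: the methoxymethyl member's reaction forwards together with the cyclopropyl member's backwards.

From B3LYP/def2-SVP to B3LYP-D3(BJ)/def2-SVP, -3.7 kcal/mol is the shift of the cyclopropyl member's reaction energy and -3.9 kcal/mol that of the methoxymethyl member's; that takes the difference from -2.3 kcal/mol to -2.5 kcal/mol: a change of 0.2 kcal/mol.

The count for this class covers 1,479 pairs built from 1,517 reactions: the median shift of a reaction energy is 1.5 kcal/mol in size, the median change of a difference 0.7 kcal/mol; eight in ten differences change by 1.5 kcal/mol or less; a lower member can be named at B3LYP/def2-SVP in 1,088 pairs: at B3LYP-D3(BJ)/def2-SVP the same member is lower in 931, the other in 5, and the call is too close in 152; this pair is part of that count.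

Looking ahead to the next pair of this class, take the difference at B3LYP-D3(BJ)/def2-SVP to be its value at B3LYP/def2-SVP: within 1.5 kcal/mol of that value eight times out of ten; of the 1,088 ranked pairs the ranking survives in 931; the 0.7 kcal/mol of a difference compares with 1.5 kcal/mol for a reaction energy on its own: at least double; the accuracy of either level is not what these counts test.

This pair's own difference changes by 0.2 kcal/mol between the two settings, within the rule's 1.5 kcal/mol; the ranking is the same both times: the methoxymethyl member lies lower at B3LYP/def2-SVP and at B3LYP-D3(BJ)/def2-SVP.

How often such an estimate holds was counted on some computed cases of the class; for further cases it may hold less often.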